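The question is how high the barrier of the step `Br[C:7]([CH:9]=[CH2:4])=[CH2:1].Cc1ccc(C[CH:5]=[O:8])cc1>>Cc1ccc(C[C@H:5]2[CH2:1][C:7](Br)=[CH:9][CH2:4][O:8]2)cc1` is, how long its two forming bonds are at the transition state, and where on the path that transition state stands.

On seeing the structures, the forecaster thought that an aldehyde should be a poor partner for this ring closure unless something activated it. The step drawn here, read from left to right, is a hetero-Diels-Alder reaction of a diene with a heterodienophile. Partner A is `[CH2:4]=[CH:9][C:7](=[CH2:1])Br`, which bears C1, C4, C7 and C9, and partner B is `Cc1ccc(C[CH:5]=[O:8])cc1`, which bears C5 and O8.

The drawing shows what has to change. C1-C5 and C4-O8 form, which closes a six-membered ring of C5, C1, C7, C9, C4 and O8. C5-O8 drops to a single bond, C1-C7 and C9-C4 drop to single bonds, and C7-C9 rises to a double bond. The bromine stays on C7, and the methyl-substituted benzyl group stays on C5. The transition state treated here is the endo one.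

The forecaster reasoned that the lone alkyl group on the carbonyl of partner B would donate mildly and give no activation. It reasoned that the bromine on partner A would withdraw inductively and give back a little, with small effect on the barrier in either direction. The forecaster concluded that the barrier should be that of an unactivated thermal reaction. The forecaster expected C1-C5 to be the shorter of the two forming bonds, because the nucleophilic end of the diene should meet the electrophilic carbonyl carbon. It expected C4-O8 to stay longer, because the oxygen end should be the less reactive one. With one bond developed and the other still loose, the transition state should stand in a central position between reactants and product.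

The answer begins with the geometry. The optimised structure of the saddle point has C1-C5 at 2.09 Å at the transition state. The forecast of 2.05 Å for C1-C5 came out 0.04 Å too short, which counts as a hit. For the carbon-oxygen bond, the same structure has C4-O8 at 2.00 Å. The forecast of 2.40 Å for C4-O8 came out 0.40 Å too long. The path ends with C1-C5 at 1.54 Å at the product end of the path and C4-O8 at 1.41 Å.

Next comes the bonding at the saddle point. The charges are IAO charges and the bond orders are of Wiberg's kind, in the IAO basis, at B3LYP-D3(BJ)/def2-SVP. The chain of partner A carries a bond order of 1.39 for C7-C9 at the transition state, a bond order of 1.42 for C1-C7 and a bond order of 1.47 for C9-C4. The carbonyl group of partner B carries a bond order of 1.45 for C5-O8. For the new bonds, the bond order of C1-C5 at the transition state, 0.45, is larger than that of C4-O8, 0.36. C1-C5 has made 45% of its change in bond order at the transition state, and C4-O8 has made 37% of its change in bond order. The two forming bonds have made 41% of their change in bond order on average, alongside a synchronicity of 0.89 at the transition state. As for its place on the path, the blind forecast that the transition state would be central holds: the saddle point is central. The path runs in one stage.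

Charge moves between the two molecules as well: partner A has given up 0.17 e of charge at the transition state, and partner B has taken up 0.17 e of charge at the transition state. The carbonyl carbon of partner B shows 0.28 e on C5 at the reactant end of the path and 0.18 e on C5 at the transition state. Its oxygen shows -0.39 e on O8 at the reactant end of the path and -0.44 e on O8 at the transition state. Between the frontier orbitals, the gap from the HOMO of partner A to the LUMO of partner B at B3LYP-D3(BJ)/def2-SVP, 5.8 eV, is larger than the gap from the HOMO of partner B to the LUMO of partner A at B3LYP-D3(BJ)/def2-SVP, 5.3 eV.

That leaves the energy of the step. Unless something else is named, an energy here is an electronic energy at B3LYP-D3(BJ)/def2-TZVP on geometries from B3LYP-D3(BJ)/def2-SVP in the gas phase and a barrier is counted from the separated molecules. The cost of bending the two molecules into their saddle-point shapes is the place to start: the electronic distortion energy of partner A at B3LYP-D3(BJ)/def2-SVP in the gas phase, 25.9 kcal/mol, is larger than that of partner B, 14.1 kcal/mol. Against that cost stands an electronic interaction energy of -22.2 kcal/mol between the two distorted partners at the transition state at B3LYP-D3(BJ)/def2-SVP in the gas phase. The step as a whole has a reaction energy of -22.5 kcal/mol in electronic energy between the separate, relaxed molecules of the two sides at B3LYP-D3(BJ)/def2-TZVP//B3LYP-D3(BJ)/def2-SVP in the gas phase. The calculation puts the climb at a 17.7 kcal/mol barrier in electronic energy above the separated molecules at B3LYP-D3(BJ)/def2-SVP in the gas phase. The reference figure for the climb comes out as a 21.8 kcal/mol barrier in electronic energy above the separated molecules at B3LYP-D3(BJ)/def2-TZVP//B3LYP-D3(BJ)/def2-SVP in the gas phase. The blind forecast of 27.0 kcal/mol for the barrier in electronic energy above the separated molecules at B3LYP-D3(BJ)/def2-TZVP//B3LYP-D3(BJ)/def2-SVP in the gas phase came out 5.2 kcal/mol too high. On the same geometries the more reliable ωB97M-V/def2-TZVP gives this step a barrier of 23.9 kcal/mol and a reaction energy of -29.7 kcal/mol.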